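What are the barrier and the reaction energy of the step `Fc1c(F)c(F)c([SiH2:2][CH2:5][C:3]#[N:9])c(F)c1F>>Fc1c(F)c(F)c([SiH2:2][N:9]=[C:3]=[CH2:5])c(F)c1F` at each level of theory available, and how far does each barrier lie from the one at the level used to optimise the geometries?

The silicon atom Si2 carries two hydrogens, an aryl ring with five fluorine atoms and the methylene carbon C5. C5 also carries the cyano group, whose carbon is C3 and whose nitrogen is N9. From reactant to product, Si2-C5 breaks and Si2-N9 forms. C5-C3 gains double-bond character, and C3-N9, a triple bond in the reactant, is drawn as a double bond in the product. As drawn, from left to right, this step is a 1,3 shift of silicon from carbon to nitrogen in alpha-silyl nitriles.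

The saddle point and the minima on both sides were optimised at B3LYP-D3(BJ)/def2-SVP, and each of the other levels below is a single point on those geometries. How high is the saddle point, and where does the product lie? Unless something else is named, barriers are counted from the reactant at its lowest located minimum and given in electronic energy, in the gas phase, at B3LYP-D3(BJ)/def2-SVP. The calculation gives the step a barrier of 55.8 kcal/mol in electronic energy above the reactant at its lowest located minimum at B3LYP-D3(BJ)/def2-SVP in the gas phase. The step also has a reaction energy that comes to 8.1 kcal/mol in electronic energy between the reactant and the product, each at its lowest located minimum at B3LYP-D3(BJ)/def2-SVP in the gas phase.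

What do the single points give? The first of them brings a barrier of 50.8 kcal/mol in electronic energy above the reactant at its lowest located minimum at PBE0-D3(BJ)/def2-TZVP//B3LYP-D3(BJ)/def2-SVP in the gas phase. Beside it stands a reaction energy that comes to 7.2 kcal/mol in electronic energy between the reactant and the product, each at its lowest located minimum at PBE0-D3(BJ)/def2-TZVP//B3LYP-D3(BJ)/def2-SVP in the gas phase. Set against B3LYP-D3(BJ)/def2-SVP, PBE0-D3(BJ)/def2-TZVP//B3LYP-D3(BJ)/def2-SVP lowers the barrier, counted from the reactant at its lowest located minimum, by 5.0 kcal/mol; both barriers are in electronic energy in the gas phase.

Two levels remain, with one functional and one basis set after the other. The first of this pair brings a barrier of 57.9 kcal/mol in electronic energy above the reactant at its lowest located minimum at ωB97X-D/def2-SVP//B3LYP-D3(BJ)/def2-SVP in the gas phase. Beside it stands a reaction energy that comes to 10.7 kcal/mol in electronic energy between the reactant and the product, each at its lowest located minimum at ωB97X-D/def2-SVP//B3LYP-D3(BJ)/def2-SVP in the gas phase. Set against B3LYP-D3(BJ)/def2-SVP, ωB97X-D/def2-SVP//B3LYP-D3(BJ)/def2-SVP raises the barrier, counted from the reactant at its lowest located minimum, by 2.1 kcal/mol; both barriers are in electronic energy in the gas phase.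

The last single point brings a barrier of 54.4 kcal/mol in electronic energy above the reactant at its lowest located minimum at ωB97X-D/def2-TZVP//B3LYP-D3(BJ)/def2-SVP in the gas phase. Beside it stands a reaction energy that comes to 8.8 kcal/mol in electronic energy between the reactant and the product, each at its lowest located minimum at ωB97X-D/def2-TZVP//B3LYP-D3(BJ)/def2-SVP in the gas phase. Set against B3LYP-D3(BJ)/def2-SVP, ωB97X-D/def2-TZVP//B3LYP-D3(BJ)/def2-SVP lowers the barrier, counted from the reactant at its lowest located minimum, by 1.4 kcal/mol; both barriers are in electronic energy in the gas phase.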